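`Fc1cccc(N2[CH2:4][CH:3]=[CH:9][CH2:1]2)c1`

We have a five-membered ring on the board with a nitrogen in it, and that nitrogen carries a fluorinated phenyl ring. Next to the nitrogen sit two saturated carbons, C1 with H1 and C4 with H4, and each bears one further hydrogen as well. Beyond them stand C9, joined to C1, and C3, joined to C4, and C3 and C9 share the ring's one double bond. Let us write it all out: `Fc1cccc(N2[CH2:4][CH:3]=[CH:9][CH2:1]2)c1>>Fc1cccc(-n2[cH:4][cH:3][cH:9][cH:1]2)c1.[H][H]`.

The step drawn here, read from left to right, is a loss of dihydrogen from a five-membered ring (a 1,4-elimination across the ring).

Reading the drawing, H4-C4 breaks, C1-H1 breaks and H4-H1 forms. Around the ring, C4-C3 rises to a double bond, C9-C1 rises to a double bond, and C3-C9 drops to a single bond.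

What would one expect from these structures alone? The forecaster reasoned that symmetry would leave nothing to tell C1-H1 from H4-C4. It expected those two bonds to lengthen in step while H4-H1 forms. The forecaster pictured one event, with a single transition state and no intermediate. The forecaster judged that the nitrogen lone pair would lower the barrier somewhat. It reasoned that H4-H1 would be only weakly formed at the saddle, so it should repay little of the cost of breaking C1-H1 and H4-C4. The forecaster thought the reaction would be close to thermoneutral, so it expected a central transition state.

Now we walk the path from the reactant end. Unless something else is named, an energy here is an electronic energy at B3LYP-D3(BJ)/def2-SVP in the gas phase and a barrier is counted from the minimum at the reactant end of the path. The bond orders are of Wiberg's kind, in the IAO basis and the charges are IAO charges.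

Our eyes go to H4-H1, H4-C4 and C1-H1. In the calculation, the point at 4% of the stretch of the path in which the bonds change has an electronic energy at B3LYP-D3(BJ)/def2-SVP in the gas phase of 29.8 kcal/mol above the minimum at the reactant end of the path, with 1.66 Å for H4-H1 (bond order 0.05), 1.19 Å for H4-C4 (0.86), 1.19 Å for C1-H1 (0.85).

Where does the transition state lie? 36% of the stretch of the path in which the bonds change lies before the transition state.

We redraw the same atoms, H4, H1, C1 and C4, for this place on the path: the point at 36% of the stretch of the path in which the bonds change has an electronic energy at B3LYP-D3(BJ)/def2-SVP in the gas phase of 55.0 kcal/mol above the minimum at the reactant end of the path, with 1.11 Å for H4-H1 (bond order 0.39), 1.49 Å for H4-C4 (0.49), 1.50 Å for C1-H1 (0.48).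

How far along is that? The blind forecast that the transition state would be central holds: the three forming and breaking bonds have made 45% of their change in bond order at the transition state, on average: by that measure (under 40% early, over 60% late) it is central; where it lies on the way, in per cent of the stretch, is another measure.

Do the bonds change together or one after the other? The blind forecast that the two bonds would change together along the path holds: along the path C1-H1 and H4-C4 change together. For C1-H1 and H4-H1, along the path C1-H1 and H4-H1 change together. At the transition state, C1-H1 and H4-C4 are about equally far along.

And the overall shape of the path? The blind forecast that the path would run in one stage holds: the path runs in one stage.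

How high is the climb? The calculation gives a barrier that comes to 56.2 kcal/mol above the minimum at the reactant end of the path, in electronic energy at ωB97M-V/def2-TZVP//B3LYP-D3(BJ)/def2-SVP in the gas phase. Beside it stands a barrier that comes to 55.0 kcal/mol above the minimum at the reactant end of the path, in electronic energy at B3LYP-D3(BJ)/def2-SVP in the gas phase. The blind forecast of 42.0 kcal/mol for the barrier in electronic energy above the minimum at the reactant end of the path at B3LYP-D3(BJ)/def2-SVP in the gas phase came out 13.0 kcal/mol too low.

The point at 36% of the stretch of the path in which the bonds change is not the path's end: its energy stands 44.7 kcal/mol above the minimum at the product end of the path. Then comes a reaction energy of 10.3 kcal/mol between the minima at the two ends of the path, in electronic energy at B3LYP-D3(BJ)/def2-SVP in the gas phase. In electronic energy at this level, the reaction lies further uphill than the forecaster's guess of close to thermoneutral.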